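The bonds to make and break can be read from `CC[C:2]#[C:8][CH2:1][O:4][S:3]CC(C)(C)C>>CC[C:2](=[C:8]=[CH2:1])[S@@:3](CC(C)(C)C)=[O:4]`: C2-S3 forms and C1-O4 breaks. The starting material is a propargylic sulfenate. Its chain runs from the alkyne carbon C2 through the triple bond to C8, on to the methylene carbon C1, then to the oxygen O4 and the sulfur S3. C2, the end of the alkyne away from the oxygen, carries an ethyl group. C1 carries two hydrogens. S3 carries a methylene group, and that methylene bears a tert-butyl group. In the transition state the reacting atoms form a ring of five atoms. The product is an allenyl sulfoxide. C2-C8 drops to a double bond and C8-C1 rises to a double bond, which gives an allene with C8 as its middle carbon and C1 as a methylene end. O4-S3 rises to a double bond, and S3 now bears O4 as a sulfoxide oxygen and C2 as an allene carbon.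

35 reactions that we have computed ourselves make up a card (a summary in numbers, counted over reactions of one class) of this reaction's class: each is, as drawn, a [2,3]-sigmatropic rearrangement of a propargylic sulfenate to an allenyl sulfoxide; they all start from a propargylic methanesulfenate with a group on the alkyne's end carbon or the carbon that bears oxygen, or a propargylic sulfenate with a group on the alkyne's end carbon and a CH2 group on sulfur. A barrier counts from the minimum at the reactant end of the path; all energies are electronic, at ωB97M-V/def2-TZVP//B3LYP-D3(BJ)/def2-SVP in the gas phase. With 22.0 kcal/mol as their median, eight of ten of the card's barriers fall between 15.6 kcal/mol and 23.9 kcal/mol. How far the median of the others carries as an estimate, the members show: left out in turn and given it, they are missed by 1.9 kcal/mol on the mean; for 74% of them it lies within two kcal/mol. The estimate for this reaction is 22.0 kcal/mol: the median of the members beside it. This reaction's own calculation finds a barrier of 23.9 kcal/mol. Among the card's barriers this one lies at the upper edge of the span that holds eight of ten, within 0.1 kcal/mol of that end. The estimate came out 1.9 kcal/mol too low, a miss about as large as the card's mean error of 1.9 kcal/mol. At the saddle point, in eight of ten of the card's reactions C2-S3 measures between 2.08 Å and 2.57 Å; the card's estimate is 2.31 Å, the calculated length 2.31 Å; in eight of ten of the card's reactions C1-O4 measures between 1.77 Å and 1.97 Å; the card's estimate is 1.92 Å, the calculated length 1.97 Å.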